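`FC(F)(F)/[CH:5]=[CH:2]/[CH:3]=[CH2:9].N#C/[CH:8]=[CH:7]/Cl`

On the left, a trifluoromethyl group sits on C5, one end of the diene `FC(F)(F)/[CH:5]=[CH:2]/[CH:3]=[CH2:9]`, and the other end, C9, is a methylene. The second molecule, `N#C/[CH:8]=[CH:7]/Cl`, is an alkene with a cyano group on C8 and a chlorine atom on C7; each of these two carbons also carries one hydrogen, and the cyano group and the chlorine are drawn trans across the double bond. On the right stands a single product, `N#C[C@H:8]1[CH2:9][CH:3]=[CH:2][C@@H:5](C(F)(F)F)[C@@H:7]1Cl`. The step drawn here, read from left to right, is a Diels-Alder reaction. Two new carbon-carbon bonds appear on the product side: C9-C8 forms at the cyano end of the alkene, and C5-C7 forms at its chlorine end. In the diene, C9-C3 drops to a single bond, and so does C2-C5. C3-C2 rises to a double bond. C8-C7 drops to a single bond. The product ring has six carbons, in the order C5, C7, C8, C9, C3, C2. In that ring, the chlorine-bearing C7 lies between C5, with its trifluoromethyl group, and C8, with its cyano group. All three of these carbons are drawn as stereocentres, each with one hydrogen. Each reaction energy is taken between the separate, relaxed molecules of the two sides; both levels are run on one set of geometries, from B3LYP-D3(BJ)/def2-SVP; all energies are electronic energies in the gas phase. The reaction energy of this step is -34.5 kcal/mol at B3LYP/def2-SVP, -44.2 kcal/mol at B3LYP-D3(BJ)/def2-SVP, a shift of -9.7 kcal/mol. Among the 4,069 steps counted for this class, the median shift is -9.3 kcal/mol, with eight of ten between -11.3 kcal/mol and -7.7 kcal/mol; this step, one of those counted, lies inside that span. As to a further step of the class, the reaction energy at B3LYP-D3(BJ)/def2-SVP is estimated as the one at B3LYP/def2-SVP less 9.3 kcal/mol, usually to within 2.0 kcal/mol, that span's farthest reach from its median; it is the shift's spread that the margin measures: how near either level comes to the true value is another matter. Worked on this step, -34.5 kcal/mol less 9.3 kcal/mol makes -43.8 kcal/mol; the value computed at B3LYP-D3(BJ)/def2-SVP is -44.2 kcal/mol; the two values lie 0.4 kcal/mol apart, inside the margin.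

How often such an estimate holds was counted on some computed cases of the class; for further cases it may hold less often.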